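Student: How high is the barrier of this step, and what exactly does that number stand for?

Tutor: Let us start from the drawing, `CC(C)(C)/[CH:3]=[N+:2](/C)[O-:9].O=[N+]([O-])[CH:8]=[CH2:4]>>CC(C)(C)[C@H:3]1[N:2](C)[O:9][CH2:4][C@H:8]1[N+](=O)[O-]`. C3 of the nitrone carries a tert-butyl group and a hydrogen, and its neighbour N2 carries a methyl group and O9. On the alkene, C8 carries the nitro group, and C4 is the methylene end. As drawn, from left to right, this step is a 1,3-dipolar cycloaddition of a nitrone to an alkene. Two new bonds, C3-C8 and O9-C4, close a five-membered ring in the product. C3-N2 drops to a single bond. C8-C4 drops to a single bond as well. The saddle point on this path is the exo one.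

What would one guess from these structures alone? The forecaster reasoned that the nitro group should polarize the transition state and so ease the climb. It expected the tert-butyl group on C3 to make the forming C3-C8 bond costly, since C8 carries the nitro group. The forecaster reasoned that trading two pi bonds for two sigma bonds should make the step downhill. It expected the loss of nitrone conjugation to trim that gain, and it thought the adjacent tert-butyl and nitro groups would trim it too.

Every figure from here on needs a frame. The setting, unless another is named: electronic energy, ωB97M-V/def2-TZVP//B3LYP-D3(BJ)/def2-SVP, the gas phase, with a barrier measured from the separated molecules. So how high is the climb? The calculation arrives at a barrier of 12.3 kcal/mol at ωB97M-V/def2-TZVP//B3LYP-D3(BJ)/def2-SVP in the gas phase, in electronic energy, above the separated molecules. The blind forecast of 13.0 kcal/mol for the barrier in electronic energy above the separated molecules at ωB97M-V/def2-TZVP//B3LYP-D3(BJ)/def2-SVP in the gas phase lies 0.7 kcal/mol over the calculated value and counts as a hit.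

You asked what that number stands for, so let us keep the structures fixed and change only the method. One set of structures, the saddle point and the minima on both sides as optimised at B3LYP-D3(BJ)/def2-SVP, gives a barrier in electronic energy above the separated molecules in the gas phase of 6.3 kcal/mol at B3LYP-D3(BJ)/def2-SVP, 6.4 kcal/mol at M06-2X/6-31G(d), 14.2 kcal/mol at ωB97X-D/def2-TZVP and 12.3 kcal/mol at ωB97M-V/def2-TZVP. One saddle point now carries four numbers, and each belongs to its own method. Set them against the method that built the geometry. With B3LYP-D3(BJ)/def2-SVP as the reference, M06-2X/6-31G(d)//B3LYP-D3(BJ)/def2-SVP moves the barrier, counted from the separated molecules, by no more than 0.1 kcal/mol, in electronic energy in the gas phase: the two values count as about the same. The next comparison uses the same reference. With B3LYP-D3(BJ)/def2-SVP as the reference, ωB97X-D/def2-TZVP//B3LYP-D3(BJ)/def2-SVP gives a barrier, counted from the separated molecules, that is 7.9 kcal/mol higher, in electronic energy in the gas phase.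

Last, where does the step lead? The two sides show a reaction energy of -29.2 kcal/mol at ωB97M-V/def2-TZVP//B3LYP-D3(BJ)/def2-SVP in the gas phase, in electronic energy, between the separate, relaxed molecules of the two sides. The path shows a reaction energy of -22.8 kcal/mol at ωB97M-V/def2-TZVP//B3LYP-D3(BJ)/def2-SVP in the gas phase, in electronic energy, between the minima at the two ends of the path. The geometry's method gives a reaction energy of -18.1 kcal/mol at B3LYP-D3(BJ)/def2-SVP in the gas phase, in electronic energy, between the minima at the two ends of the path. The blind forecast of -26.0 kcal/mol for the reaction energy in electronic energy between the separate, relaxed molecules of the two sides at ωB97M-V/def2-TZVP//B3LYP-D3(BJ)/def2-SVP in the gas phase lies 3.2 kcal/mol over the calculated value.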